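Start with what is drawn in `CC(C(N)=O)[CH:8]([OH:5])[C:1](N)=O`. C8 is the carbinol carbon: it carries the hydroxyl oxygen O5, the hydrogen H8, and the primary amide carbon C1. Its fourth neighbour is the carbon that bears a methyl group and the second primary amide group. That second amide appears unchanged in the product `[H]/[O+:5]=[C-:8]\C(C)C(N)=O`, where C8 is drawn with a negative formal charge and O5 with a positive one. The other product is `N[CH:1]=O`, in which C1 now holds the former H8.

From these drawings the bookkeeping is short. C8-C1 breaks, C8-H8 breaks, and C1-H8 forms, so the hydrogen moves from one carbon to its direct neighbour while the link between the two carbons is cut. At the saddle point C8, C1 and H8 make up a three-membered ring of reacting atoms. O5 stands outside that ring, and C8-O5 rises to a double bond as drawn in the product.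

How high is the barrier for such a step, and how far does the number depend on the level chosen to evaluate it? For the bookkeeping of the energies, the level is B3LYP-D3(BJ)/def2-SVP in the gas phase and the energies are given in electronic energy, unless something else is named; a barrier is counted from the minimum at the reactant end of the path. All structures, the saddle point and the minima on either side of it, were optimised at that level, and every other level is a single point on them.

The shifts come before the barriers. What does the dispersion term do to the climb? In answer, at B3LYP-D3(BJ)/def2-SVP, in electronic energy, the D3(BJ) dispersion term moves the barrier, counted from the minimum at the reactant end of the path, by 0.1 kcal/mol, which counts as about the same. Then come the two levels with the triple-zeta basis set. For one of them, set against B3LYP-D3(BJ)/def2-SVP, M06-2X/def2-TZVP//B3LYP-D3(BJ)/def2-SVP raises the barrier, counted from the minimum at the reactant end of the path, by 7.5 kcal/mol, both in electronic energy in the gas phase. For the other, set against B3LYP-D3(BJ)/def2-SVP, ωB97M-V/def2-TZVP//B3LYP-D3(BJ)/def2-SVP raises the barrier, counted from the minimum at the reactant end of the path, by 6.6 kcal/mol, both in electronic energy in the gas phase.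

Now the barriers themselves, level by level: on the geometries optimised at B3LYP-D3(BJ)/def2-SVP, the saddle point's and those of the minima on both sides, the barrier in electronic energy above the minimum at the reactant end of the path in the gas phase comes to 83.9 kcal/mol at B3LYP-D3(BJ)/def2-SVP, 83.8 kcal/mol at B3LYP/def2-SVP, 91.4 kcal/mol at M06-2X/def2-TZVP and 90.5 kcal/mol at ωB97M-V/def2-TZVP.

What does the step cost from one end of the path to the other? The geometry's own level yields a reaction energy of 69.7 kcal/mol in electronic energy between the minima at the two ends of the path at B3LYP-D3(BJ)/def2-SVP in the gas phase. With the dispersion term left off, the calculation has a reaction energy of 67.7 kcal/mol in electronic energy between the minima at the two ends of the path at B3LYP/def2-SVP//B3LYP-D3(BJ)/def2-SVP in the gas phase. Next stands a reaction energy of 69.7 kcal/mol in electronic energy between the minima at the two ends of the path at M06-2X/def2-TZVP//B3LYP-D3(BJ)/def2-SVP in the gas phase. The remaining single point comes out as a reaction energy of 67.8 kcal/mol in electronic energy between the minima at the two ends of the path at ωB97M-V/def2-TZVP//B3LYP-D3(BJ)/def2-SVP in the gas phase.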